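What the forecaster could see were the structures of the reactant and the product, the bonds that change, and what was being asked; what it could not see was any number from the calculation. The reaction as drawn, with labels on the reacting atoms, is `c1(-c2nc3ccccc3s2)cc(NC(=O)[c:4]2cc([N+]([O-])=O)[c:9]([O:10][CH2:6][CH:7]=[CH2:5])[cH:2][c:1]2Cl)ccc1>>N(C(=O)[C:4]1=[C:1]([C@@H:2]([CH2:5][CH:7]=[CH2:6])[C:9](C([N+](=O)[O-])=C1)=[O:10])Cl)c1cc(-c2nc3c(cccc3)s2)ccc1`. The drawing shows the Claisen rearrangement of an allyl aryl ether.

In the reactant, O10 joins the ring carbon C9 to the allyl chain at C6, and C7 and C5 form the terminal double bond of that chain. C2 is the ring carbon next to C9 and bears a hydrogen. C1, beside it, bears the chlorine, and C4 bears the amide group. The nitro group sits on the other ring carbon next to C9. In the product, C5-C2 is a new bond and C6-O10 is lost. C9 is a ketone carbon with O10 as its oxygen, and C7 and C6 make up the terminal double bond of the allyl group on C2.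

The forecaster assumed that the parent allyl aryl ether would set the baseline for the barrier. It reasoned that the nitro group and the amide carbonyl would withdraw electron density and make the aryloxy fragment a better leaving unit, which should lower the barrier slightly. The forecaster judged that the polar effect of the chlorine would be small. The forecaster concluded that the barrier should sit slightly below that of the parent. For the transition state, the forecaster expected both partial bonds to be long and similar in length. It reasoned that the electron-poor aryloxy group should favour a looser, more dissociative structure. The forecaster expected C5-C2 to be the longer of the two, with C6-O10 slightly shorter.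

The calculation takes up these points one at a time. The source of the coordinates and energies is a neural network potential, OrbMol v2. Energies are gas-phase electronic energy, measured from the minimum at the start of the path. For the step as drawn, the computation returns a barrier of 33.8 kcal/mol. The blind guess of 34.5 kcal/mol for the barrier came out 0.7 kcal/mol too high. Beside it stands an 8.4 kcal/mol reaction energy, from the first minimum to the last. The barrier is that of a single starting conformer.

Now the structure of the saddle point. GFN2-xTB provided the Wiberg bond orders. The two bonds drawn as forming and breaking carry a bond order of 0.34 for C5-C2 at the saddle point and a bond order of 0.30 for C6-O10. Within the ring, the calculation assigns a bond order of 1.18 for C9-C2, a bond order of 1.25 for C2-C1 and a bond order of 1.49 for C1-C4. The allyl chain has a bond order of 1.48 for C7-C6 and a bond order of 1.46 for C5-C7, and the oxygen on the ring shows a bond order of 1.48 for O10-C9.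

The lengths come next, with the bond to oxygen as the opening case: the reactant has C6-O10 of length 1.45 Å at the start of the path, and the saddle point has a C6-O10 length of 2.09 Å in the transition state. The guess of 2.28 Å for C6-O10 lay 0.19 Å too long. The new carbon-carbon bond remains: the product has C5-C2 measuring 1.56 Å at the product end of the path, and the saddle point has C5-C2 of length 2.17 Å in the transition state. The forecast of 2.35 Å for C5-C2 proved 0.18 Å too long. The potential approximates ωB97M-V with def2-TZVPD. A fit to DFT on like steps lowered the energy of the saddle point by three tenths of a kcal/mol.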